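I start with what the forecaster could see. It had the structures, the bonds that change, the level and the medium. It had no number from the calculation. I take the same drawing and read it slowly: `Cl[C:8]#[N+:5][O-:3].COC(=O)[C:2]#[C:6]c1ccccc1>>COC(=O)[c:2]1[o:3][n:5][c:8](Cl)[c:6]1-c1ccccc1`.

The step drawn here, read from left to right, is a 1,3-dipolar cycloaddition of a nitrile oxide to an alkyne.

Partner A is `[O-:3][N+:5]#[C:8]Cl`, which bears O3, N5 and C8, and partner B is `COC(=O)[C:2]#[C:6]c1ccccc1`, which bears C2 and C6.

Now the atoms, one at a time. C8 carries the chlorine and is triple-bonded to N5. N5 carries a formal positive charge. O3 is bonded to N5 and carries a formal negative charge. On the other molecule, C2 and C6 share a triple bond. C2 carries the ester group and C6 carries the phenyl group. I pair the ends as drawn. C8 meets C6, and O3 meets C2. So two bonds form, C8-C6 and O3-C2, and none breaks. The product has a five-membered ring of O3, N5, C8, C6 and C2. C8 keeps its chlorine, C6 its phenyl group and C2 its ester group. That settles the bookkeeping.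

Next I follow the forecaster, still with no numbers. The forecaster reasoned, mistakenly, that the ester group on C2 would draw O3 toward that carbon; the ester in fact makes the far carbon, C6, the electrophilic one. The forecaster reasoned that the phenyl group on C6 would let that carbon accept C8. The forecaster expected C8-C6 to be noticeably shorter than O3-C2 at the transition state. The forecaster judged that both bonds should still be long. The forecaster pictured an alkyne that would only be beginning to bend. The forecaster reasoned that the free energy barrier would carry the entropy cost of uniting two molecules. The forecaster concluded that the transition state should be early, because the forming bonds would be long and the reactants only slightly distorted.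

I turn to the calculation now. The path has a single stage. Before any height, I fix the frame. The level is ωB97M-V/def2-TZVP//B3LYP-D3(BJ)/def2-SVP in the gas phase and the energies are given in free energy (harmonic, 1 M), unless something else is named; a barrier is counted from the separated molecules.

I take the height of the path next. The calculation gives a 22.3 kcal/mol barrier in free energy (harmonic, 1 M) above the separated molecules at ωB97M-V/def2-TZVP//B3LYP-D3(BJ)/def2-SVP in the gas phase. The blind forecast of 24.0 kcal/mol for the barrier in free energy (harmonic, 1 M) above the separated molecules at ωB97M-V/def2-TZVP//B3LYP-D3(BJ)/def2-SVP in the gas phase came out 1.7 kcal/mol too high, which counts as a hit. The whole step carries a -75.2 kcal/mol reaction energy in free energy (harmonic, 1 M) between the separate, relaxed molecules of the two sides at ωB97M-V/def2-TZVP//B3LYP-D3(BJ)/def2-SVP in the gas phase.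

Now I look at the orbitals of the two separate partners. The gap from the HOMO of partner B to the LUMO of partner A at B3LYP-D3(BJ)/def2-SVP, 6.4 eV, is larger than the gap from the HOMO of partner A to the LUMO of partner B at B3LYP-D3(BJ)/def2-SVP, 5.3 eV.

Geometry is next, and I need an anchor for the two new bonds. I anchor them with a C8-C6 distance of 1.44 Å at the product end of the path and an O3-C2 distance of 1.35 Å. Then I go to the saddle point and take one bond at a time. The optimised structure has a C8-C6 distance of 2.23 Å at the transition state. The forecast of 2.20 Å for C8-C6 came out 0.03 Å too short, which counts as a hit. I move to the oxygen end of the ring. Here the same structure shows an O3-C2 distance of 2.34 Å. The forecast of 2.38 Å for O3-C2 came out 0.04 Å too long, which counts as a hit.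

How far have the bonds come? The bond orders are of Wiberg's kind, in the IAO basis and the charges are IAO charges, at B3LYP-D3(BJ)/def2-SVP. The two new bonds stand at a C8-C6 bond order of 0.25 at the transition state and an O3-C2 bond order of 0.18. Inside the partners I read an N5-O3 bond order of 1.43, a C8-N5 bond order of 2.05 and a C6-C2 bond order of 2.47. The partners carry a net charge of 0.02 e on partner A at the transition state and a net charge of -0.02 e on partner B at the transition state. I want the progress of each new bond. C8-C6 has made 21% of its change in bond order at the transition state, and O3-C2 has made 16% of its change in bond order. The two forming bonds have made 18% of their change in bond order on average. The pair shows a synchronicity of 0.87 at the transition state. One question remains, the position of the saddle point on the path. The blind forecast that the transition state would be early holds: the saddle point is early.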